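At the reactant end of the path, before any bond has started to change, there is one molecule, `CC(C)OCC[Se@](C)=O`. The step as drawn runs `CC(C)O[CH2:1][CH2:2][Se@:7](C)=[O:5]>>CC(C)O[CH:1]=[CH2:2].C[Se:7][OH:5]`. The step drawn here, read from left to right, is a selenoxide syn elimination.

In the reactant, a chain of two carbons joins an ether oxygen to selenium. C1 is the carbon on the ether side: it carries the isopropoxy group through that oxygen, and it has two hydrogens, of which H1 is the one that moves. The isopropoxy group consists of the ether oxygen and a carbon bearing two methyl groups and one hydrogen, and none of its atoms is labelled. C2 is a methylene group, bonded to C1 on one side and to Se7 on the other. Se7 is bonded to C2, to a methyl group and, by a double bond, to O5, and its configuration is drawn as defined. The reacting atoms therefore bear two different groups as drawn: the isopropoxy group stands on C1, the carbon that holds H1, and the selenoxide group stands on the neighbouring carbon, C2.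

Now the changes, read from the labels. One bond forms: H1-O5 forms, and the hydrogen passes from carbon to oxygen. Two bonds break: H1-C1 breaks, and C2-Se7 breaks. In the same step, C1-C2 rises to a double bond. All of this happens within one molecule, and two molecules stand on the right of the arrow.

The first product is the alkene `[CH2:2]=[CH:1]OC(C)C`. Its C1 still carries the isopropoxy group and has one hydrogen left, and its C2 is a methylene end with both of its hydrogens in place. The second product is `C[Se:7][OH:5]`. There, Se7 keeps its methyl group and is bonded to O5 by a single bond, and O5 now bears the former H1 as a hydroxyl group. The isopropoxy group and the methyl group on selenium come through the step with their bonds as drawn in the reactant.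

A bond's progress is the share made of its change in Wiberg bond order from end to end of the path; the energies, electronic, in the gas phase, at B3LYP-D3(BJ)/def2-SVP, count from the minimum at the reactant end of the path. 21.0 kcal/mol is the barrier, -9.1 kcal/mol the reaction energy. At the saddle point H1-O5 measures 1.31 Å (bond order 0.38), H1-C1 measures 1.31 Å (bond order 0.50) and C2-Se7 measures 2.51 Å (bond order 0.44). On the mean the three forming and breaking bonds have come 47% of their way at the saddle point; the 35 steps of its class computed alike show a median of 46%, eight of ten between 44% and 48%: this step lies at the upper edge of that span, within a point of its end. Of these steps the half with a reaction energy of -6.7 kcal/mol or under has its saddle points at a median of 46%, the other half at 47%: within a point of each other: in this class the two halves do not part; this step is of the more downhill half. Over 116 classes computed alike the classes' saddle points lie at a median of 27% in the most downhill third of the classes, by their median reaction energies (-107.7 kcal/mol to -31.9 kcal/mol), of 40% in the middle third and of 51% in the third at the uphill end (-6.0 kcal/mol to +37.8 kcal/mol); this step's class, at -6.7 kcal/mol, stands in the middle third; for related steps textbooks know this direction, the more downhill the earlier the saddle point, as the Hammond postulate. A next step of this step's class has 2 points to allow for around the class's median: eight of ten or more of its steps keep within that. B3LYP-D3(BJ)/def2-SVP puts this step's barrier too low: on the same geometries ωB97M-V/def2-TZVP gives 30.5 kcal/mol.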